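Let us look first at what hangs on the reacting atoms of `[CH2-:8]/[N+:4](C)=[CH:1]\C(C)=O`. C1 carries an acetyl group and one hydrogen. N4 carries a methyl group and the formal positive charge, and it stands between C1 and C8. C8 is a methylene end with the formal negative charge. Now the partner, `[CH2:6]=[C:7](C)C=O`. C7 carries a methyl group and a formyl group, and C6 is a methylene end joined to C7 by a double bond.

With the labels on, the board shows `CC(=O)/[CH:1]=[N+:4](/C)[CH2-:8].C[C:7](C=O)=[CH2:6]>>CC(=O)[C@@H:1]1[N:4](C)[CH2:8][CH2:6][C@:7]1(C)C=O`. As drawn, from left to right, this step is a 1,3-dipolar cycloaddition of an azomethine ylide to an alkene.

Two bonds form, C1-C7 and C8-C6. The drawn product holds a five-membered ring with one nitrogen in it. C8 stands between N4 and C6 in that ring, and C1 between N4 and C7. The acetyl group and the formyl group stay outside the ring, on the neighbouring carbons C1 and C7. C7 there has four carbon neighbours: C1, C6, its methyl group and its formyl group. The path we follow runs through a transition state of exo shape, with the formyl group as the reference group.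

We fix our terms now. Here the level is B3LYP-D3(BJ)/def2-SVP in the gas phase, energies are told in electronic energy and a barrier is measured from the complex of the two partners, save where something else is named. The charges are IAO charges and the bond orders are of Wiberg's kind, in the IAO basis. In the drawn product C7-C6 drops to a single bond, and so does C1-N4.

The atoms to watch are the pairs C1, C7 and C8, C6. 2% into the stretch of the path in which the bonds change, the electronic energy at B3LYP-D3(BJ)/def2-SVP in the gas phase stands at 2.6 kcal/mol above the complex of the two partners; C1-C7 is 2.96 Å long (bond order 0.05), C8-C6 is 2.63 Å long (0.11).

Where does the transition state lie? The transition state lies at 29% of the stretch of the path in which the bonds change. How high does it stand? The calculation finds a barrier that comes to 5.5 kcal/mol above the complex of the two partners, in electronic energy at B3LYP-D3(BJ)/def2-SVP in the gas phase. Beside it stands a barrier that comes to 9.4 kcal/mol above the complex of the two partners, in electronic energy at ωB97M-V/def2-TZVP//B3LYP-D3(BJ)/def2-SVP in the gas phase.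

How far have the two forming bonds come at that saddle point? At the transition state the two forming bonds stand, on average, at 25% of their change in bond order; under 40% counts as early and over 60% as late, so it is early; the per cent of the stretch measures something else, the place on the way.

Do C1-C7 and C8-C6 change together or one after the other? Along the path C1-C7 lags behind C8-C6. At what place on the stretch does each new bond reach the middle of its change? C8-C6 reaches half of its change at 35% of the stretch of the path in which the bonds change, and C1-C7 reaches half of its change at 72% of that stretch. In the calculation, the path runs in one stage.

We go on along the path and look again at C1-C7 and C8-C6. 50% into the stretch of the path in which the bonds change, the electronic energy at B3LYP-D3(BJ)/def2-SVP in the gas phase stands at 1.0 kcal/mol below the complex of the two partners; C1-C7 is 2.59 Å long (bond order 0.27), C8-C6 is 1.78 Å long (0.78).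

The point at 50% of that stretch is not the path's end: its energy stands 28.9 kcal/mol above the minimum at the product end of the path. The step has a -29.9 kcal/mol reaction energy between the minima at the two ends of the path, in electronic energy at B3LYP-D3(BJ)/def2-SVP in the gas phase. For steps of this kind the more reliable ωB97M-V/def2-TZVP puts the reaction energy about 9 kcal/mol lower than B3LYP-D3(BJ)/def2-SVP does, which would make it about -39 kcal/mol for this step.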